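`O=[C:4]=[CH:8]Cl.CC(C)[C:7](C)=[C:9]=O`

The bonds to make and break run between the labelled atoms C4, C7, C8 and C9 of `O=[C:4]=[CH:8]Cl.CC(C)[C:7](C)=[C:9]=O>>CC(C)[C@@:7]1(C)[C:4](=O)[C@@H:8](Cl)[C:9]1=O`. As drawn, from left to right, this step is a [2+2] cycloaddition of two ketenes to a cyclobutane-1,3-dione. In chloroketene, `O=[C:4]=[CH:8]Cl`, C4 carries the oxygen by a double bond and is doubly bonded to C8 as well, and C8 carries one chlorine and one hydrogen. In the other ketene, `C[C:7](=[C:9]=O)C(C)C`, C9 carries the oxygen and is doubly bonded to C7, and C7 carries a methyl group and an isopropyl group. C8-C9 forms, and C4-C7 forms, and each new bond links a carbon that carries oxygen to one that carries none. C8-C4 drops to a single bond, and C7-C9 drops to a single bond. The product, `CC(C)[C@:7]1(C)[C:9](=O)[C@H:8](Cl)[C:4]1=O`, has a ring of four carbons in the order C7, C4, C8, C9, with carbonyl groups at C4 and C9. C7 and C8 are each drawn with a defined configuration. Each barrier stands above the separated molecules; all barriers rest on electronic energies from B3LYP-D3(BJ)/def2-SVP; nothing was optimised in a solvent model: the gas-phase geometries are kept, and the energy in such a model is computed on them as they are. The barrier of this step is 17.5 kcal/mol in the gas phase, 15.8 kcal/mol in a conductor-like polarizable continuum model of toluene, a shift of -1.7 kcal/mol with the change of medium. Across the 51 steps counted in this class, a median shift of -2.5 kcal/mol is found, and a span of -3.5 kcal/mol to -1.7 kcal/mol for eight of ten; this step is one of the counted; it lies at the upper edge of that span. When a further step of the class is taken up, take 2.5 kcal/mol off its barrier in the gas phase to estimate the one in the conductor-like model of toluene, the margin being 1.0 kcal/mol, the farthest that the span runs from its median; such a margin leaves the continuum model's own error aside. For the step at hand, 17.5 kcal/mol less 2.5 kcal/mol gives 15.0 kcal/mol; in the conductor-like model of toluene the calculation finds 15.8 kcal/mol, so that 0.8 kcal/mol lies between the two, inside the margin; had nothing been taken off, 1.7 kcal/mol would lie between the two.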